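Bonds to make and break, by atom label, straight off the drawn step: `CC(C)(C)[C-:6]([CH:1]=[CH2:5])[N+:9](C)=[CH2:7]>>CC(C)(C)[C:6]1=[CH:1][CH2:5][CH2:7][N:9]1C`. The step drawn here, read from left to right, is a 1,5-electrocyclisation of a C-vinyl azomethine ylide.

Start with the reactant, `[CH2:5]=[CH:1][C-:6]([N+:9](=[CH2:7])C)C(C)(C)C`. It is one neutral molecule carrying two formal charges: minus on C6, plus on N9. C6 is the hub of the open chain and has three substituents: a tert-butyl group, the vinyl unit made of C1 and C5, and N9. C1 is the inner vinyl carbon, with one hydrogen, and is joined to C6 by a single bond as drawn. C5 is the outer vinyl carbon, a methylene end with two hydrogens. N9 carries a methyl group and is doubly bonded to C7, a second methylene end. So the chain runs C5, C1, C6, N9, C7: five atoms, with a methylene end on each side.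

The one bond to make from nothing is C7-C5, between those two methylene ends, and it closes the chain. Nothing is marked to break outright, and no hydrogen moves. C6-C1 rises to a double bond. N9-C7 drops to a single bond, and C1-C5 drops to a single bond.

The product, `C[N:9]1[CH2:7][CH2:5][CH:1]=[C:6]1C(C)(C)C`, is a neutral five-membered ring holding one nitrogen, with the new C7-C5 bond in it. Its double bond lies between C6, which bears the tert-butyl group, and C1, which bears one hydrogen, and N9 is now an uncharged amine nitrogen with its methyl group.

On geometries from B3LYP-D3(BJ)/def2-SVP throughout: electronic energies in the gas phase, with barriers from the reactant at its lowest located minimum. +0.3 kcal/mol: by so much this step's barrier moves from B3LYP-D3(BJ)/def2-SVP, 6.3 kcal/mol, to B3LYP-D3(BJ)/def2-TZVP, 6.6 kcal/mol. In its class, 93 steps computed alike, the same change comes to +0.5 kcal/mol in the median and to between +0.3 kcal/mol and +1.0 kcal/mol in eight of ten: this step lies at the lower edge of that span. Between B3LYP-D3(BJ)/def2-SVP and B3LYP-D3(BJ)/def2-TZVP the class's median move is small, +0.5 kcal/mol: on a next step of this class computed alike it is the allowance that counts: 0.5 kcal/mol around the barrier at B3LYP-D3(BJ)/def2-SVP with the median added, as in eight of ten or more of these steps. This step's own sum, 6.8 kcal/mol, misses its barrier at B3LYP-D3(BJ)/def2-TZVP by 0.2 kcal/mol: within the allowance; without the median added the miss is 0.3 kcal/mol; this step is itself among the 93 steps counted.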